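`[RhH:1]<-1(<-[P](C2CCCCC2)(C2CCCCC2)C2CCCCC2)(<-[CH2:2]=[CH:4]1[C@@]1(C)C(=C(C(S1)=O)C)O)(<-[C-]#[O+])<-[C-]#[O+]`

The organic partner is a five-membered thiolactone ring carrying a hydroxy group and methyl groups, and its vinyl arm, C2 and C4, sits on Rh1: `[RhH:1]<-1(<-[P](C2CCCCC2)(C2CCCCC2)C2CCCCC2)(<-[CH2:2]=[CH:4]1[C@@]1(C)C(=C(C(S1)=O)C)O)(<-[C-]#[O+])<-[C-]#[O+]>>[Rh:1]([C@@H:4]([C@@]1(SC(=O)C(=C1O)C)C)[CH3:2])(<-[P](C1CCCCC1)(C1CCCCC1)C1CCCCC1)(<-[C-]#[O+])<-[C-]#[O+]`. The ring carbon bonded to C4 also bears sulfur and a methyl group. The source of the energies and structures is OrbMol v2, which is a neural network potential. Arrows mark ligand atoms that lend electrons to the metal, and arrows from neighbouring carbons stand together for one side-on hold. At the start Rh1 bears tricyclohexylphosphine and two carbon monoxide ligands. The hydrogen H1 sits on the same metal. What happens here is a hydride shift from rhodium to the end carbon of a bound alkene. In the drawing C2-H1 forms while Rh1-H1 and Rh1-C2 break. The atoms that move are Rh1, H1, C2 and C4, and after the step C4 stays bonded to Rh1 while C2 ends as a methyl group. One arrangement of the ligands was computed.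

How does the alkene lie against H1 at the start? At the start the alkene lies across the line from Rh1 to H1, so its turn is part of the climb. How far has H1 travelled at the saddle point? At the transition state C2-H1 is 1.59 Å, after the step 1.09 Å. Before the step Rh1-H1 is 1.55 Å, at the transition state 1.61 Å. Does the vinyl arm still hold the metal there? Rh1-C2 comes to 2.22 Å in the transition structure, and Rh1-C4 comes to 2.12 Å in the transition structure. What becomes of the bond between C4 and C2? C4-C2 reads 1.44 Å at the saddle point, against 1.40 Å before the step and 1.54 Å after the step. What shape do Rh1, H1, C2 and C4 take around the moving hydrogen? The angle C4-Rh1-H1 is 75° at the transition state, and the angle Rh1-H1-C2 measures 88° at the saddle point.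

What does the passage cost, and where does it end? OrbMol v2 imitates ωB97M-V/def2-TZVPD; a small network trained at this level on similar steps corrected its electronic energies. Zero-point energy is missing from the electronic energies, and a hydrogen moves in this step. The scale is gas-phase electronic energy, from the starting form. The step passes over a barrier that comes to 15.2 kcal/mol. The barrier rests on one starting conformer. The end minus the start comes to -0.9 kcal/mol, and the two count as level.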